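`c1cncc([N+:3](=[CH2:7])[CH-:2]/[CH:1]=[CH:4]\[CH3:5])c1>>c1cncc([N:3]([CH3:7])/[CH:2]=[CH:1]\[CH:4]=[CH2:5])c1`

`Fc1c(F)c(F)c([N+:3](=[CH2:7])[CH-:2]/[CH:1]=[CH:4]\[CH3:5])c(F)c1F>>Fc1c(F)c(F)c([N:3]([CH3:7])/[CH:2]=[CH:1]\[CH:4]=[CH2:5])c(F)c1F`

The pair shown is made of two reactions of a single class: each time, from left to right as drawn, a [1,6] shift of hydrogen from a methyl group, cis to the dipole on the far carbon of the vinyl group, to the methylene end of a vinyl azomethine ylide, giving an N-methyl-1-aminodiene.

The 3-pyridyl member and the pentafluorophenyl member share one reacting skeleton, with the same atom labels in each. On the left-hand side of both stands a vinyl azomethine ylide. N3 carries the formal positive charge and a double bond to the methylene carbon C7, while C2 carries the formal negative charge. C2 is joined to N3 and to C1, C1 is double-bonded to C4, and C4 bears the methyl carbon C5, which holds H5. On the right-hand side of both stands an uncharged diene, with C7 now a methyl carbon on N3 and C5 a terminal methylene carbon.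

H5-C7 forms and H5-C5 breaks. C5-C4 rises to a double bond, and C1-C2 rises to a double bond. C4-C1 drops to a single bond, and N3-C7 drops to a single bond. The formal charges on N3 and C2 are gone from the right-hand side.

The one group changed is the ring on N3. The 3-pyridyl member has a pyridine ring whose nitrogen is separated by one ring carbon from the carbon attached to N3. The pentafluorophenyl member has fluorine on each of the five ring carbons that do not carry N3. On both sides of each reaction this group sits on N3, an atom whose bond to C7 changes, and it stands further off from C1, C4, C5 and H5.

For both members the reaction energy is taken between the reactant and the product, each at its lowest located minimum, right-hand side less left-hand side; only the level changes; the reaction energies stay electronic and in the gas phase; reaction energies are ranked with their signs, the more negative being the lower, and not ranked at 1.0 kcal/mol or less apart; the structures of reactants and products were optimised once, at B3LYP-D3(BJ)/def2-SVP, and both levels use them.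

At B3LYP-D3(BJ)/def2-SVP the reaction energy of the 3-pyridyl member is -26.1 kcal/mol and that of the pentafluorophenyl member -29.3 kcal/mol; the pentafluorophenyl member's reaction energy is the lower of the two, by 3.2 kcal/mol.

The 3-pyridyl member's reaction energy at ωB97M-V/def2-TZVP amounts to -29.7 kcal/mol, the pentafluorophenyl member's to -33.0 kcal/mol: a difference of 3.3 kcal/mol, and the pentafluorophenyl member lies lower.

The difference, the pentafluorophenyl member's reaction energy less the 3-pyridyl member's, is itself a reaction energy: that of a formal exchange, the pentafluorophenyl member's reaction run forwards and the 3-pyridyl member's run backwards.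

Putting ωB97M-V/def2-TZVP in place of B3LYP-D3(BJ)/def2-SVP shifts the 3-pyridyl member's reaction energy by -3.6 kcal/mol and the pentafluorophenyl member's by -3.7 kcal/mol; with its sign, the difference is -3.2 kcal/mol before and -3.3 kcal/mol after the change, 0.1 kcal/mol apart.

For 58 counted pairs from 63 reactions of the class, a pair's difference changes by a median of 0.6 kcal/mol, against 4.7 kcal/mol for a reaction energy alone, both as sizes; in eight pairs out of ten the change is 1.1 kcal/mol or less; for the 51 pairs that can be ranked at B3LYP-D3(BJ)/def2-SVP, the ranking at ωB97M-V/def2-TZVP is the same in 48, reversed in none and too close to call in 3; this pair was itself counted for the class.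

If a further pair from the class is to be judged, the difference at B3LYP-D3(BJ)/def2-SVP serves as the estimate at ωB97M-V/def2-TZVP, to within 1.1 kcal/mol eight times out of ten; the lower member stays the lower in 48 of 51 pairs that can be ranked; a difference changes by 0.6 kcal/mol in the median, a reaction energy on its own shifts by 4.7 kcal/mol: at least twice as much; whether either level is right in itself, these counts do not say.

This pair's own difference changes by 0.1 kcal/mol between the two settings, within the rule's 1.1 kcal/mol; and the pentafluorophenyl member keeps the lower reaction energy from B3LYP-D3(BJ)/def2-SVP to ωB97M-V/def2-TZVP.

How often such an estimate holds was counted on some computed cases of the class; for further cases it may hold less often.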